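Start with what is drawn. The reactant `N[NH:6][CH2:4][C:7](=[O:2])[CH3:3]` is a methyl ketone. The carbonyl carbon C7 carries the oxygen O2, the methyl carbon C3 and the methylene carbon C4. C4 is bonded to the nitrogen N6, which holds the hydrogen H6 and a terminal amino group. The products are carbon monoxide `[C-:7]#[O+:2]`, the hydrazone of formaldehyde `[CH2:4]=[N:6]N` and methane `[CH4:3]`. To get there, C7 has to give up both carbon neighbours: C3-C7 breaks and C4-C7 breaks. The hydrogen changes hands as well: N6-H6 breaks and C3-H6 forms. As drawn, C4-N6 rises to a double bond and C7-O2 rises to a triple bond. Five named atoms, H6, N6, C4, C7 and C3, make up the ring at the transition state, and O2 stands outside it.

What would one expect from these structures alone? The forecaster reasoned that throwing carbon monoxide out of a saturated ketone should be among the hardest thermal steps for a carbonyl compound. It reasoned that tying this loss to a hydrogen shift across a small ring would give little relief, and it expected the nitrogen next to C4 to be the only help. The forecaster therefore expected a very costly climb. On the sequence, the forecaster argued that C3 could not take up H6 until its bond to C7 had stretched, so that C3-C7 should change before N6-H6. The forecaster pictured the hydrogen shift and the release of C4-C7 as coming behind the saddle point, so that the path would run in two stages through one transition state. The forecaster judged that the heavy-atom stretching would be far along at the saddle, so that the transition state should be late.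

Now the computed path, from the ketone toward the three fragments. Two conventions come with it: energies are given in electronic energy at B3LYP-D3(BJ)/def2-SVP in the gas phase, unless something else is named, and a barrier is counted from the minimum at the reactant end of the path. Also, the charges are IAO charges and the bond orders are of Wiberg's kind, in the IAO basis.

The thing to watch on the way up is the methyl group and the hydrogen it is to receive, next to the two bonds at C7: at 25% of the stretch of the path in which the bonds change the electronic energy at B3LYP-D3(BJ)/def2-SVP in the gas phase is 56.6 kcal/mol above the minimum at the reactant end of the path, with C3-H6 at 1.75 Å (bond order 0.10), C3-C7 at 2.11 Å (0.67), N6-H6 at 1.03 Å (0.80), C4-C7 at 1.62 Å (0.88).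

How high does the path go? At its top the calculation has a barrier in electronic energy above the minimum at the reactant end of the path at B3LYP-D3(BJ)/def2-SVP in the gas phase that comes to 74.5 kcal/mol. A single-point energy on the same geometries yields a barrier in electronic energy above the minimum at the reactant end of the path at ωB97M-V/def2-TZVP//B3LYP-D3(BJ)/def2-SVP in the gas phase that comes to 79.5 kcal/mol. Set against that, the blind forecast of 72.0 kcal/mol for the barrier in electronic energy above the minimum at the reactant end of the path at B3LYP-D3(BJ)/def2-SVP in the gas phase lies 2.5 kcal/mol under the calculated value.

Where does the top lie among the bond changes? The transition state comes at 40% of the stretch of the path in which the bonds change. The blind forecast that the transition state would be late does not hold: judged by how far the bond changes have come, the transition state is central.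

Beyond the top, look again at the same four bonds, and in particular at where H6 now stands between N6 and C3 and at what still ties C4 to C7: at 50% of the stretch of the path in which the bonds change the electronic energy at B3LYP-D3(BJ)/def2-SVP in the gas phase is 68.5 kcal/mol above the minimum at the reactant end of the path, with C3-H6 at 1.13 Å (bond order 0.77), C3-C7 at 2.26 Å (0.15), N6-H6 at 1.60 Å (0.15), C4-C7 at 1.77 Å (0.57).

The bond from C4 to the carbonyl carbon deserves a word of its own. At the transition state, C3-C7 is further along than C4-C7. For its place along the path, C4-C7 reaches half of its change at 57% of the stretch of the path in which the bonds change.

Does the methyl carbon let go of C7 ahead of the hydrogen leaving nitrogen? Here C3-C7 reaches half of its change at 34% of that stretch, and N6-H6 reaches half of its change at 38% of that stretch. On that sequence, the blind forecast that C3-C7 would change before N6-H6 along the path stays open: the calculation does not settle it.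

There remains the outline of the path as a whole: the forecast that the path would run in two stages does not hold: the path has a single stage.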